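The forecaster could see the structures, the bonds that change, the level and the medium, and it saw no number from the calculation. The step as drawn is `C/C(CC#N)=[C:2]1\[CH2:1][C:4](=O)[O:7]1>>CC(CC#N)=[C:2]=[O:7].O=[C:4]=[CH2:1]`. The step drawn here, read from left to right, is a [2+2] cycloreversion of a 4-alkylidene beta-lactone to two ketenes.

The reactant `C/C(CC#N)=[C:2]1\[CH2:1][C:4](=O)[O:7]1` holds a four-membered ring. Going round that ring, the methylene carbon C1 joins C2 on one side and the carbonyl carbon C4 on the other, and O7 links C4 back to C2. C2 also carries an exocyclic double bond to a carbon that bears a methyl group and a cyanomethyl group. Two bonds break, C1-C2 and C4-O7. C1-C4 rises to a double bond, and O7-C2 rises to a double bond. That leaves `CC(=[C:2]=[O:7])CC#N`, which keeps the exocyclic double bond at C2, and `[CH2:1]=[C:4]=O`, built from C1 and C4.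

The forecaster began with the cost of the whole change. It reasoned that trading a closed ring of ordinary single bonds for two cumulated molecules would be strongly endothermic. The forecaster expected the barrier to carry that cost. It also expected the methyl and cyanomethyl groups to trim the cost slightly.

The two ring bonds should not break evenly, the forecaster argued. It thought C4-O7 would be the weaker and more polar bond, and it pictured that bond well stretched with some bonding still in place. The forecaster reasoned that C1-C2 would lose its overlap faster and would reach the greater separation of the two. The forecaster concluded that the transition state should be late, with the uphill products as its closer likeness.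

Now to the calculation, starting with energies. For these, unless something else is named, an energy here is an electronic energy at M06-2X/def2-TZVP on geometries from B3LYP-D3(BJ)/def2-SVP in the gas phase, and a barrier is counted from the reactant at its lowest located minimum. Splitting the ring into the two ketenes comes out at a reaction energy of 30.7 kcal/mol in electronic energy between the separate, relaxed molecules of the two sides at M06-2X/def2-TZVP//B3LYP-D3(BJ)/def2-SVP in the gas phase.

Surroundings come next. Going from the gas phase to a conductor-like polarizable continuum model of toluene at B3LYP-D3(BJ)/def2-SVP, in electronic energy, lowers the barrier, counted from the reactant at its lowest located minimum, by 3.1 kcal/mol. Going from the gas phase to a conductor-like polarizable continuum model of acetonitrile at B3LYP-D3(BJ)/def2-SVP, in electronic energy, lowers the barrier, counted from the reactant at its lowest located minimum, by 5.9 kcal/mol.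

Then comes the height of the climb itself, by five methods. The barrier in electronic energy above the reactant at its lowest located minimum in the gas phase, always with the saddle point and the minima on both sides as optimised at B3LYP-D3(BJ)/def2-SVP, comes to 48.6 kcal/mol at B3LYP-D3(BJ)/def2-SVP, 49.0 kcal/mol at B3LYP-D3(BJ)/6-31G(d), 44.2 kcal/mol at B3LYP-D3(BJ)/def2-TZVP, 50.4 kcal/mol at ωB97M-V/def2-TZVP and 49.8 kcal/mol at M06-2X/def2-TZVP. The blind forecast of 48.0 kcal/mol for the barrier in electronic energy above the reactant at its lowest located minimum at M06-2X/def2-TZVP//B3LYP-D3(BJ)/def2-SVP in the gas phase was 1.8 kcal/mol too low, which counts as a hit.

The geometry of the saddle point is the next question. Take C1-C2, the ring bond between the methylene carbon and its neighbour that carries the exocyclic double bond. The optimised structures have C1-C2 at 1.51 Å at the reactant end of the path and C1-C2 at 1.64 Å at the transition state. The forecast of 2.18 Å for C1-C2 was 0.54 Å too long.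

Now the ring bond to oxygen. The same structures have C4-O7 at 1.39 Å at the reactant end of the path and C4-O7 at 2.46 Å at the transition state. The forecast of 1.98 Å for C4-O7 was 0.48 Å too short.

Distances alone leave open how far each bond has come, and bond orders speak to that. Charges are IAO charges and bond orders are Wiberg bond orders in the IAO basis, at B3LYP-D3(BJ)/def2-SVP. The saddle point carries a C1-C2 bond order of 0.73 at the transition state and a C4-O7 bond order of 0.14. The bonds of the new ketenes carry a C1-C4 bond order of 1.21 and an O7-C2 bond order of 1.45. C1-C2 has made 27% of its change in bond order, and C4-O7 has made 87% of its change in bond order. On average the two breaking bonds stand at 57% of their change in bond order. The calculation also reports a synchronicity of 0.47 at the transition state, and the path has a single stage. The blind forecast that the transition state would be late does not hold: this is a central transition state.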